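`N#Cc1ccc([CH2:1]/[CH:3]=[CH:8]\[CH:6]=[CH:2]/[CH:7]=[CH2:4])cc1>>N#Cc1ccc(/[CH:1]=[CH:3]/[CH:8]=[CH:6]\[CH:2]=[CH:7]/[CH3:4])cc1`

`C1CC([CH2:1]/[CH:3]=[CH:8]\[CH:6]=[CH:2]/[CH:7]=[CH2:4])C1>>C1CC(/[CH:1]=[CH:3]/[CH:8]=[CH:6]\[CH:2]=[CH:7]/[CH3:4])C1`

Each of the two reactions drawn here, read from left to right, is a [1,7]-sigmatropic hydrogen shift.

The backbone stays the same in the 4-cyanophenyl member and the cyclobutyl member: an open chain of seven carbons, running C1, C3, C8, C6, C2, C7, C4, with its three double bonds at C3-C8, C6-C2 and C7-C4. C1 is a methylene carbon that carries H1 and the varied group, and C4 is the plain methylene end of the chain. The job is the same in both: one hydrogen has to travel from one end of the chain to the other. The H1-C4 bond forms and the H1-C1 bond breaks. The double bonds shift along the chain to make up for it. C1-C3 rises to a double bond, as do C8-C6 and C2-C7; C3-C8 drops to a single bond, as do C6-C2 and C7-C4.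

One thing is changed, the group on C1. In the 4-cyanophenyl member it is a benzene ring with a cyano group opposite the chain. In the cyclobutyl member it is a saturated ring of four carbons, joined to the chain through one ring carbon. In each case the group is bonded directly to C1, an atom whose bond to H1 breaks. Each product is again a seven-carbon chain with three double bonds, now with the group on the double-bonded carbon C1 and a methyl group at the far end, where C4 carries the former H1.

Both levels use one set of geometries, optimised at B3LYP-D3(BJ)/def2-SVP; the two barriers have the same kind of zero: the reactant at its lowest located minimum; the numbers compared are electronic energies in the gas phase; a gap is called only where it is larger than 1.0 kcal/mol.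

For the 4-cyanophenyl member the barrier at M06-2X/def2-TZVP is 23.3 kcal/mol, for the cyclobutyl member it is 25.6 kcal/mol: the two lie 2.3 kcal/mol apart, and the 4-cyanophenyl member has the lower barrier.

The 4-cyanophenyl member comes to a barrier of 24.9 kcal/mol at ωB97M-V/def2-TZVP, the cyclobutyl member to one of 26.9 kcal/mol; the gap is 2.0 kcal/mol, and the lower barrier is the 4-cyanophenyl member's.

From M06-2X/def2-TZVP to ωB97M-V/def2-TZVP the 4-cyanophenyl member's barrier moves by +1.6 kcal/mol and the cyclobutyl member's by +1.3 kcal/mol: the gap (the cyclobutyl member's barrier less the 4-cyanophenyl member's) goes from +2.3 kcal/mol to +2.0 kcal/mol and so moves by 0.3 kcal/mol.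

Taking the counted pairs of the class together, 164 pairs of 66 reactions, a single barrier moves by a median of 1.4 kcal/mol, the gap of a pair by a median of 0.2 kcal/mol, signs left aside; eight of ten gaps stay within 0.4 kcal/mol; where the gap is called at M06-2X/def2-TZVP, in 97 pairs, the order holds at ωB97M-V/def2-TZVP in 87, turns in none and is too close to call in 10; this pair is one of those counted.

As for a further pair of this class, the gap at M06-2X/def2-TZVP stands for the gap at ωB97M-V/def2-TZVP, give or take 0.4 kcal/mol in eight cases of ten; the barriers themselves move at least twice as far: 1.4 kcal/mol in the median against 0.2 kcal/mol; these numbers are on the change of level alone, not on how true either level is.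

Here the gap moves by 0.3 kcal/mol, which is within the allowance of 0.4 kcal/mol; the pair's order holds: the 4-cyanophenyl member has the lower barrier at M06-2X/def2-TZVP and at ωB97M-V/def2-TZVP.

How often such an estimate holds was counted on some computed cases of the class; for further cases it may hold less often.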